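`C/[CH:8]=[C:3](/O)[C:7](=[O:2])[NH:9]C`

Let us start with the ring in which the bonds change: at the saddle point the reacting atoms N9, C7, C3 and C8 form a ring of four atoms. We draw the reactant `C/[CH:8]=[C:3](/O)[C:7](=[O:2])[NH:9]C` on the left of the board. C7 is the amide carbon: it carries O2 and N9, and it is joined to C3, the carbon with the hydroxyl group. C3 in turn is doubly bonded to C8, which bears a methyl group and a hydrogen.

On the right we draw the product `C[CH:8]([C:3](O)=[C:7]=[O:2])[NH:9]C`. The methylamino group has moved. N9-C8 forms and N9-C7 breaks. C3-C8 drops to a single bond, and C7-C3 rises to a double bond, which leaves C7 with two double bonds, one to C3 and one to O2. The whole step reads `C/[CH:8]=[C:3](/O)[C:7](=[O:2])[NH:9]C>>C[CH:8]([C:3](O)=[C:7]=[O:2])[NH:9]C`.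

Now we need an energy, and with it a convention: the level is B3LYP-D3(BJ)/def2-SVP in the gas phase and the energies are given in electronic energy, unless something else is named; a barrier is counted from the minimum at the reactant end of the path.

What is open at this point? How high is the climb to this ring of four atoms, and how much does the number move when the level changes while the structures stay as they are? We go through the levels one after another.

For the barriers, keeping the structures of the saddle point and of the minima on both sides as B3LYP-D3(BJ)/def2-SVP gave them, the barrier in electronic energy above the minimum at the reactant end of the path in the gas phase is 65.4 kcal/mol at B3LYP-D3(BJ)/def2-SVP, 65.2 kcal/mol at B3LYP/def2-SVP, 67.9 kcal/mol at M06-2X/def2-TZVP and 66.1 kcal/mol at ωB97M-V/def2-TZVP.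

The reaction energies come next, in the same order of levels. For the step from `C/C=C(/O)C(=O)NC` to `CNC(C)C(O)=C=O` the optimised minima give a reaction energy in electronic energy between the minima at the two ends of the path at B3LYP-D3(BJ)/def2-SVP in the gas phase that comes to 36.2 kcal/mol. Next we have a reaction energy in electronic energy between the minima at the two ends of the path at B3LYP/def2-SVP//B3LYP-D3(BJ)/def2-SVP in the gas phase that comes to 35.6 kcal/mol. The third entry is a reaction energy in electronic energy between the minima at the two ends of the path at M06-2X/def2-TZVP//B3LYP-D3(BJ)/def2-SVP in the gas phase that comes to 33.7 kcal/mol. The fourth is a reaction energy in electronic energy between the minima at the two ends of the path at ωB97M-V/def2-TZVP//B3LYP-D3(BJ)/def2-SVP in the gas phase that comes to 33.0 kcal/mol.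

Then we set each barrier against the one we started from. In electronic energy in the gas phase, the change from B3LYP-D3(BJ)/def2-SVP to B3LYP/def2-SVP//B3LYP-D3(BJ)/def2-SVP moves the barrier, counted from the minimum at the reactant end of the path, by 0.2 kcal/mol, which counts as about the same. In electronic energy in the gas phase, the change from B3LYP-D3(BJ)/def2-SVP to M06-2X/def2-TZVP//B3LYP-D3(BJ)/def2-SVP raises the barrier, counted from the minimum at the reactant end of the path, by 2.5 kcal/mol. In electronic energy in the gas phase, the change from B3LYP-D3(BJ)/def2-SVP to ωB97M-V/def2-TZVP//B3LYP-D3(BJ)/def2-SVP moves the barrier, counted from the minimum at the reactant end of the path, by 0.7 kcal/mol, which counts as about the same.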